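All the bonds to account for stand in this one drawing: `CC(=O)Oc1ccc(/[C:3](=[N:9]\C)[N:7]=[N+:8]=[N-:4])cc1>>CC(=O)Oc1ccc(-[c:3]2[n:9](C)[n:4][n:8][n:7]2)cc1`. N9-N4 is the one new bond, and it closes the ring; no bond breaks outright. The rest of the work is a shift of bond orders around that ring. Start on the left, with the open form. C3 carries the benzene ring, a double bond to N9 and a single bond to N7, and N9 carries a methyl group. The azide chain runs from C3 through N7 and N8 to N4, with the formal plus charge on N8 and the formal minus charge on N4. So this is an imidoyl azide, and both ends of the new bond hang on the same carbon: N9 directly, N4 at the free end of the chain.

Walk round the atoms that have to close up: C3, N7, N8, N4, N9, and back to C3. That is a five-membered ring of one carbon and four nitrogens, a tetrazole, and the product on the right shows it. One molecule goes in, one comes out, and every atom stays: this is an isomerisation, with nothing lost and no second reagent to add. On the right the methyl group still stands on N9 and the benzene ring still stands on C3. N9-C3 and N7-N8 drop to single bonds, C3-N7 rises to a double bond, and the formal charges of the azide are gone. The acetate ester group stands para to C3 on the benzene ring, and none of its bonds is made or broken in this step.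

So a chemist holding this azide has one plain question: how high is the climb from the open chain to the ring?

No structure was relaxed in a solvent: each number there rests on single points at the gas-phase geometries and is set against the gas phase; energies are electronic, at B3LYP-D3(BJ)/def2-SVP, the barrier counted from the minimum at the reactant end of the path; 0.5 kcal/mol or less counts as about the same. For this ring closure the calculation gives a barrier of 12.9 kcal/mol in the gas phase. Acetonitrile lowers the barrier by 0.5 kcal/mol in the conductor-like model and lowers it by 1.2 kcal/mol in SMD: the first counts as about the same as in the gas phase. Toluene lowers the barrier by 0.2 kcal/mol in the conductor-like model and lowers it by 0.9 kcal/mol in SMD: the first counts as about the same as in the gas phase. In the conductor-like model the barrier comes out about the same in acetonitrile and in toluene: 0.3 kcal/mol apart. By charge is meant the IAO charge. The labelled atoms are C3, N9 and the azide nitrogens N7, N8 and N4; at them N9-N4 forms, N9-C3 and N7-N8 drop to single bonds and C3-N7 rises to a double bond. Signs aside, the labelled atoms bear 0.24 e less charge at the transition state than at the reactant end of the path. In every 100 steps computed alike whose labelled atoms bear over 0.10 e less charge, signs aside, at the transition state, acetonitrile in the conductor-like model lowers the barrier in 31, raises it in 34 and leaves it about the same in 35: this step belongs to the 35 with about the same barrier; in SMD acetonitrile lowers this step's barrier.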